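`FC(F)(F)c1cccc(/[C:7]([CH3:5])=[CH:1]/[CH:9]=[O:2])c1`

Two groups sit on C7 in the reactant `[CH3:5]/[C:7](=[CH:1]\[CH:9]=[O:2])c1cccc(C(F)(F)F)c1`: the methyl carbon C5, which bears three hydrogens, one of them H5, and a benzene ring with a trifluoromethyl group meta to C7. Next to C7 stands C1, joined to it by a carbon-carbon double bond and bearing one hydrogen. C1 is bonded to C9, the aldehyde carbon, which bears one hydrogen and is double-bonded to O2. The reaction as drawn is `FC(F)(F)c1cccc(/[C:7]([CH3:5])=[CH:1]/[CH:9]=[O:2])c1>>FC(F)(F)c1cccc([C:7](=[CH2:5])/[CH:1]=[CH:9]\[OH:2])c1`. As drawn, from left to right, this step is a [1,5] sigmatropic shift of hydrogen from a methyl group, cis to the carbonyl group, to the oxygen of an enone or enal, giving a dienol.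

The atoms that take part are H5 and the chain C5, C7, C1, C9 and O2. Both molecules are neutral and are isomers of each other. The H5-C5 bond breaks and the H5-O2 bond forms. Along the chain, C5-C7 rises to a double bond, C7-C1 drops to a single bond, C1-C9 rises to a double bond and C9-O2 drops to a single bond. In the product, C5 is a methylene end with two hydrogens, and O2 is the oxygen of a hydroxyl group on C9, bearing the former H5. The new C1-C9 double bond carries C7 and O2 cis to each other as drawn.

Electronic energies in the gas phase, barriers from the reactant at its lowest located minimum; both levels on geometries from B3LYP-D3(BJ)/def2-SVP. +1.9 kcal/mol: by so much this step's barrier moves from B3LYP-D3(BJ)/def2-SVP, 26.2 kcal/mol, to ωB97M-V/def2-TZVP, 28.1 kcal/mol. The moves of 225 steps computed alike in its class have the median +2.9 kcal/mol; eight of ten of those steps lie between +2.1 kcal/mol and +3.7 kcal/mol: this step lies under the lower end of that span. What carries over to a next step computed alike is the barrier at B3LYP-D3(BJ)/def2-SVP plus the class's median, with an allowance of 0.8 kcal/mol, as an estimate of the barrier at ωB97M-V/def2-TZVP: in the class itself that held for eight of ten or more of the steps. By themselves this step's two barriers differ by 1.9 kcal/mol; with the median added the sum reads 29.1 kcal/mol and misses by 1.0 kcal/mol: outside the allowance. This step is itself among the 225 steps counted.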